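`C[C:6](=O)[OH:2].N[C:5](N)=[CH2:7]`

The bonds to be made are C6-C5 and O2-C7, the bond to be broken is C6-O2, and C5-C7 drops to a single bond, in the reaction `C[C:6](=O)[OH:2].N[C:5](N)=[CH2:7]>>C[C:6](=O)[C:5](N)(N)[CH2:7][OH:2]`. A carbon-carbon bond forms, a carbon-oxygen bond forms, a carbon-oxygen bond breaks and a carbon-carbon double bond becomes a single bond: this pattern the step shares with the other members of its class, steps that start from two molecules, all from a public data set, all recomputed alike. For the class it counts which bonds change and which of them share an atom, nothing else in the molecules; no member has more than 10 non-hydrogen atoms. One molecule, `C[C:6](=O)[OH:2]`, is acetic acid. Its carboxyl carbon C6 bears a methyl group, a doubly bonded oxygen and the hydroxyl oxygen O2, and O2 in turn carries one hydrogen. The other molecule, `[CH2:7]=[C:5](N)N`, is an open-chain alkene of two carbons, with C5 and C7 as the ends of its double bond. C5 bears two amino groups, and C7 is a methylene end with two hydrogens. At the saddle point the reacting atoms form a ring of four atoms, running C6, O2, C7, C5. The product `C[C:6](=O)[C:5](N)(N)[CH2:7][OH:2]` is a ketone: C6 stands between the methyl group and C5, with its doubly bonded oxygen. C5 is now a saturated carbon that bears C6, C7 and both amino groups. C7 is a methylene carbon with O2 on it as a hydroxyl group. Geometries from B3LYP-D3(BJ)/def2-SVP; on them electronic energies in the gas phase, barriers from the separated molecules. At B3LYP/def2-SVP this step's barrier is 72.8 kcal/mol, at B3LYP-D3(BJ)/def2-SVP 66.2 kcal/mol: a move by -6.6 kcal/mol. Of its class 179 steps are computed alike: for them that move has a median of -6.4 kcal/mol, and eight of ten lie between -8.1 kcal/mol and -5.2 kcal/mol: this step lies inside that span. For a next step of this class computed alike, add the class's median to its barrier at B3LYP/def2-SVP and allow 1.7 kcal/mol either way for the barrier at B3LYP-D3(BJ)/def2-SVP: the sum lay that near in eight of ten or more of the steps counted. With nothing added this step's barriers at B3LYP/def2-SVP and at B3LYP-D3(BJ)/def2-SVP lie 6.6 kcal/mol apart; the class's median added gives a sum of 66.4 kcal/mol, 0.2 kcal/mol away: within the allowance. This step is one of the 179 steps counted.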